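The forecaster thought first of the ester group and asked what it should do to the molecule that carries it. The drawing in front of it is `COC(=O)[C:6]#[N+:7][N-:4]C.Fc1ccc([C:3]#[CH:5])cc1>>COC(=O)[c:6]1[n:7][n:4](C)[c:3](-c2ccc(F)cc2)[cH:5]1`. The step drawn here, read from left to right, is a 1,3-dipolar cycloaddition of a nitrile imine to an alkyne. Partner A is `C[N-:4][N+:7]#[C:6]C(=O)OC`, which bears N4, C6 and N7, and partner B is `[CH:5]#[C:3]c1ccc(F)cc1`, which bears C3 and C5.

What can be read off before anything is computed? C6 carries the ester group and N4 carries the methyl group. On the other molecule, C5 carries a hydrogen and C3 carries the fluorophenyl ring. Two bonds form, C6-C5 and N4-C3. The product holds a ring of five atoms.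

How would those two new bonds share the work? The forecaster reasoned that the ester group should make C6 the more electrophilic end of the dipole. It expected the hydrogen-bearing C5 to be the more nucleophilic end of the alkyne. It concluded that C6-C5 should be the shorter contact at the transition state and that N4-C3 should stay the longer one.

Where on the path would that transition state lie? The forecaster reasoned that a step so strongly downhill should reach an early transition state while both new bonds are still long.

And how high would it stand? The forecaster reasoned that the ester group should lower the accepting orbital of the dipole. It expected the free-energy cost of organising two partners to add to the barrier counted from their complex.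

Each of these claims needs its own number, and the contacts can be tested first. The optimised structure has C6-C5 measuring 2.28 Å at the transition state. The forecast of 2.20 Å for C6-C5 turned out 0.08 Å too short, which counts as a hit. The other forming bond shows N4-C3 measuring 2.61 Å. The forecast of 2.50 Å for N4-C3 turned out 0.11 Å too short, which counts as a hit.

How much bonding do such distances hold? The bond orders are of Wiberg's kind, in the IAO basis and the charges are IAO charges, at B3LYP-D3(BJ)/def2-SVP. The new contacts carry a C6-C5 bond order of 0.22 at the transition state and an N4-C3 bond order of 0.12. The bonds of the two partners stand at a C5-C3 bond order of 2.61, a C6-N7 bond order of 1.98 and an N7-N4 bond order of 1.55. C6-C5 has made 17% of its change in bond order, and N4-C3 has made 10% of its change in bond order. The two forming bonds have made 13% of their change in bond order on average. The blind forecast that the transition state would be early holds: this is an early transition state.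

What of the sequence along the path? Along the path C6-C5 changes before N4-C3, and along the path the bonds change in one stage.

Has charge passed from one partner to the other by then? The calculation assigns a net charge of 0.01 e on partner A at the transition state and a net charge of -0.01 e on partner B at the transition state. How do the two frontier gaps compare? The gap from the HOMO of partner A to the LUMO of partner B at B3LYP-D3(BJ)/def2-SVP, 5.4 eV, and the gap from the HOMO of partner B to the LUMO of partner A at B3LYP-D3(BJ)/def2-SVP, 5.3 eV, are about the same.

The energies remain, and a sceptic wants their terms fixed beforehand. Unless something else is named, barriers are counted from the complex of the two partners and given in free energy (harmonic, 1 M), in the gas phase, at ωB97M-V/def2-TZVP//B3LYP-D3(BJ)/def2-SVP. What does it cost to deform each partner into its shape at the saddle point? The electronic distortion energy of partner A at B3LYP-D3(BJ)/def2-SVP in the gas phase, 10.0 kcal/mol, is larger than that of partner B, 3.5 kcal/mol. Set against that cost is an electronic interaction energy of -11.4 kcal/mol between the two distorted partners at the transition state at B3LYP-D3(BJ)/def2-SVP in the gas phase.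

How far does the whole step descend? Between its two ends the calculation places a reaction energy of -100.5 kcal/mol at ωB97M-V/def2-TZVP//B3LYP-D3(BJ)/def2-SVP in the gas phase, in free energy (harmonic, 1 M), between the minima at the two ends of the path.

That leaves the height of the pass. One figure on the way there is a barrier of 2.0 kcal/mol at B3LYP-D3(BJ)/def2-SVP in the gas phase, in electronic energy, above the separated molecules. The climb in the terms fixed above comes out as a barrier of 13.1 kcal/mol at ωB97M-V/def2-TZVP//B3LYP-D3(BJ)/def2-SVP in the gas phase, in free energy (harmonic, 1 M), above the complex of the two partners. The blind forecast of 19.0 kcal/mol for the barrier in free energy (harmonic, 1 M) above the complex of the two partners at ωB97M-V/def2-TZVP//B3LYP-D3(BJ)/def2-SVP in the gas phase turned out 5.9 kcal/mol too high.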